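Which bonds change in the step `FC(F)(c1cccnc1N1CCC(C(=O)N(c2[c:8]cc(nc2)C(F)(F)F)C[CH:6]=[CH2:2])=CC1)F>>[c:8]12c(N(C[CH:6][CH2:2]2)C(=O)C2=CCN(c3c(C(F)(F)F)cccn3)CC2)cnc(C(F)(F)F)c1`, and how high is its barrier?

The one bond to be made is C2-C8, and no drawn bond breaks. C2-C6, the double bond of the allyl group, turns into a single bond. As drawn, the step is an attack of an aryl radical on an allyl group that closes a six-membered ring.

C8 is the pyridine ring carbon that carries the radical in the reactant. It stands next to the ring carbon bearing the amide nitrogen, and the trifluoromethyl group sits on the ring carbon next but one to C8. C2 is the terminal methylene of the allyl group. C6 is its neighbour, joined through a methylene to that same nitrogen. In the product, C8 is bonded to C2 and the radical centre is C6.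

How close do C2 and C8 stand at the saddle point? How long is C2-C6 in that same structure, set beside the reactant and the product? The transition state has C2-C8 of length 2.33 Å at the saddle point and a C2-C6 distance of 1.35 Å at the transition state. The reactant shows C2-C6 measuring 1.32 Å at the path's start. The product shows C2-C8 of length 1.50 Å at the product end and a C2-C6 distance of 1.49 Å at the product end.

How high is the barrier, and what is the reaction energy? Here, energies are gas-phase free energy (298 K, 1 atm, low modes treated after Grimme), counted from the starting minimum. Coordinates and energies were obtained with a neural network potential named OrbMol v2. The step carries a barrier of 4.2 kcal/mol. The calculation adds a reaction energy that comes to -39.0 kcal/mol from the first minimum to the last. The path was followed from a single starting conformer. The potential mimics ωB97M-V/def2-TZVPD.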